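`C[C@@:9]12[N:2]=[N:11][C@@H:1]([N:4]=[N:6]1)[C:5](C)=[CH:10]2`

A methyl group stands on C9 and a hydrogen on C1, the two bridgehead carbons, and a further methyl group stands on C5, next to C1: `C[C@@:9]12[N:2]=[N:11][C@@H:1]([N:4]=[N:6]1)[C:5](C)=[CH:10]2>>C[c:9]1[n:2][n:11][cH:1][c:5](C)[cH:10]1.[N:4]#[N:6]`.

The step drawn here, read from left to right, is a retro-Diels-Alder loss of dinitrogen from the bicyclic adduct of an azine and an alkyne.

What is the molecule on the left? C9 and C1 are joined by three bridges of two atoms each: N2 and N11, linked by a double bond; N6 and N4, linked by a double bond; C10 and C5, linked by a double bond. Any two of the bridges close a six-membered ring.

What stands on the right? There are two molecules. One is a pyridazine, whose six-membered ring runs through C9, N2, N11, C1, C5 and C10. The other is dinitrogen, made of N4 and N6.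

Which bonds are gone? C9-N6 breaks and N4-C1 breaks, and these are the two bonds that tied the nitrogen bridge to the bridgeheads.

Which bonds are new? No bond forms between atoms that were apart on the left; the new bonding lies in the order of bonds already there. N6-N4 rises to a triple bond. C9-N2, C9-C10, C1-N11 and C1-C5 are single bonds on the left, and in the pyridazine ring they gain double-bond character. N11-N2 and C5-C10, drawn double on the left, give up double-bond character.

Both reaction energies are differences between the separate, relaxed molecules of the two sides, product side less reactant side; in this class one molecule becomes two; a single level serves throughout, B3LYP-D3(BJ)/def2-SVP in the gas phase, for geometries and harmonic frequencies too; free energies are for ideal gases at 298.15 K, each species at 1 atm.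

This step's reaction energy: -59.3 kcal/mol in electronic energy, -73.6 kcal/mol in free energy; the correction is -14.3 kcal/mol.

The entropy term alone comes to -13.5 kcal/mol: two molecules move and turn freely where one did, and what was vibration is now free motion; zero-point energy and thermal enthalpy make up the other -0.8 kcal/mol of the correction.

Over all 8,144 computed steps in which one molecule becomes two, whatever their class, none larger than 24 non-hydrogen atoms, the median of the corrections is -15.1 kcal/mol and four in five fall between -17.1 kcal/mol and -13.3 kcal/mol; without a class to go by, the estimate is the electronic reaction energy less 15.1 kcal/mol, give or take 2.0 kcal/mol. That margin comes from the steps counted, most of which lose a small molecule, and does not hold for every class: many steps that split a molecule take off about 18 kcal/mol.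

For the 44 steps counted in this class alone the correction has a median of -13.4 kcal/mol and spans -14.2 kcal/mol to -13.1 kcal/mol in four cases of five; the step told here stands under that range.

The class's rule gives a further step's reaction energy in free energy as its electronic reaction energy less 13.4 kcal/mol, give or take 0.8 kcal/mol, that range's farthest reach from its median; a margin here is on the correction alone, not on the reaction energy's own accuracy.

The coarser rule, worked on this step, gives -74.4 kcal/mol where the calculation has -73.6 kcal/mol: 0.8 kcal/mol apart, inside the coarser rule's margin of 2.0 kcal/mol.

By the class's median, -59.3 kcal/mol less 13.4 kcal/mol, the estimate for this step is -72.7 kcal/mol: a gap of 0.9 kcal/mol to the computed -73.6 kcal/mol, outside the class's margin of 0.8 kcal/mol; here the coarser rule comes nearer.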